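At the transition state of `F[C:2]([CH:9]=[CH2:4])=[CH2:8].c1coc(C[CH:3]=[O:7])c1>>F[C:2]1=[CH:9][CH2:4][O:7][C@@H:3](Cc2ccco2)[CH2:8]1` the reacting atoms form a ring of six atoms, C8, C2, C9, C4, O7 and C3, and the shape is exo. Two molecules stand on the left. In `[CH2:4]=[CH:9][C:2](=[CH2:8])F` the fluorine sits on C2, which carries both C8 and C9, and C9 is joined to C4. The two outer carbons, C8 and C4, are the ends of the diene. The partner `[O:7]=[CH:3]Cc1ccco1` is an aldehyde, with C3 double-bonded to O7 and a methylene link from C3 to a furan ring.

Reading across to the product, two bonds form: C8-C3 and C4-O7. C3-O7 drops to a single bond, and so do C8-C2 and C9-C4, while C2-C9 rises to a double bond. The fluorine stays on C2, and the furan ring stays attached through its methylene link to C3. The step drawn here, read from left to right, is a hetero-Diels-Alder reaction of a diene with a heterodienophile.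

The saddle point and the minima on both sides were optimised at B3LYP-D3(BJ)/def2-SVP, and every other level here is a single point on those structures. Before I plan anything around this step, I have two questions. How high is the barrier at each level? And how far does each number stand from the one at the geometry's own level? Unless something else is named, barriers are counted from the separated molecules and given in electronic energy, in the gas phase, at B3LYP-D3(BJ)/def2-SVP.

I start at the geometry's own level, where the calculation has a barrier that comes to 19.5 kcal/mol in electronic energy above the separated molecules at B3LYP-D3(BJ)/def2-SVP in the gas phase. Next comes the same basis set with the dispersion term left out. Here the calculation has a barrier that comes to 27.2 kcal/mol in electronic energy above the separated molecules at B3LYP/def2-SVP//B3LYP-D3(BJ)/def2-SVP in the gas phase. Two other basis sets come next, with the dispersion term back in. The first of them brings a barrier that comes to 18.1 kcal/mol in electronic energy above the separated molecules at B3LYP-D3(BJ)/6-31G(d)//B3LYP-D3(BJ)/def2-SVP in the gas phase. The second brings a barrier that comes to 22.1 kcal/mol in electronic energy above the separated molecules at B3LYP-D3(BJ)/def2-TZVP//B3LYP-D3(BJ)/def2-SVP in the gas phase. Two other functionals remain. One of them gives a barrier that comes to 24.3 kcal/mol in electronic energy above the separated molecules at M06-2X/def2-TZVP//B3LYP-D3(BJ)/def2-SVP in the gas phase. The other gives a barrier that comes to 23.5 kcal/mol in electronic energy above the separated molecules at ωB97X-D/6-311+G(d,p)//B3LYP-D3(BJ)/def2-SVP in the gas phase.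

How much energy does the step give back at each of these levels? The geometry's own level has a reaction energy of -28.1 kcal/mol in electronic energy between the separate, relaxed molecules of the two sides at B3LYP-D3(BJ)/def2-SVP in the gas phase. With the dispersion term left out, the calculation has a reaction energy of -22.0 kcal/mol in electronic energy between the separate, relaxed molecules of the two sides at B3LYP/def2-SVP//B3LYP-D3(BJ)/def2-SVP in the gas phase. The two other basis sets give a reaction energy of -28.7 kcal/mol in electronic energy between the separate, relaxed molecules of the two sides at B3LYP-D3(BJ)/6-31G(d)//B3LYP-D3(BJ)/def2-SVP in the gas phase and a reaction energy of -22.4 kcal/mol in electronic energy between the separate, relaxed molecules of the two sides at B3LYP-D3(BJ)/def2-TZVP//B3LYP-D3(BJ)/def2-SVP in the gas phase. The two other functionals give a reaction energy of -30.0 kcal/mol in electronic energy between the separate, relaxed molecules of the two sides at M06-2X/def2-TZVP//B3LYP-D3(BJ)/def2-SVP in the gas phase and a reaction energy of -29.6 kcal/mol in electronic energy between the separate, relaxed molecules of the two sides at ωB97X-D/6-311+G(d,p)//B3LYP-D3(BJ)/def2-SVP in the gas phase.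

Back to the barrier, and to the second question. What is the dispersion term worth at the geometry's own level? At B3LYP-D3(BJ)/def2-SVP, in electronic energy, the D3(BJ) dispersion term lowers the barrier, counted from the separated molecules, by 7.7 kcal/mol. For the first of the other basis sets, from B3LYP-D3(BJ)/def2-SVP to B3LYP-D3(BJ)/6-31G(d)//B3LYP-D3(BJ)/def2-SVP the barrier, counted from the separated molecules, falls by 1.4 kcal/mol; both barriers are in electronic energy in the gas phase. For the second, from B3LYP-D3(BJ)/def2-SVP to B3LYP-D3(BJ)/def2-TZVP//B3LYP-D3(BJ)/def2-SVP the barrier, counted from the separated molecules, rises by 2.6 kcal/mol; both barriers are in electronic energy in the gas phase. Of the two other functionals, the first comes out like this: from B3LYP-D3(BJ)/def2-SVP to M06-2X/def2-TZVP//B3LYP-D3(BJ)/def2-SVP the barrier, counted from the separated molecules, rises by 4.8 kcal/mol; both barriers are in electronic energy in the gas phase. For the remaining one, from B3LYP-D3(BJ)/def2-SVP to ωB97X-D/6-311+G(d,p)//B3LYP-D3(BJ)/def2-SVP the barrier, counted from the separated molecules, rises by 4.0 kcal/mol; both barriers are in electronic energy in the gas phase.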